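Question: for the reaction `CO[NH:9][NH2:5].O=[C:2]=[NH:3]>>[H]/[N:5]=[N:9]\OC.O=[CH:2][NH2:3]`, what would be forecast from the structures alone for the barrier, for the two breaking bonds and for the position of the transition state, and what does the calculation give?

The forecaster pictured two hydrogen atoms handed over in one step through a cyclic six-centre arrangement. It reasoned that the two transfers differ in kind. In the forecaster's view H9 would go to C2 with the character of a hydride, and H5 would go to N3 as a proton. The forecaster argued that the cumulene carbon has to rehybridise, so that the geometry around H9 should be the more advanced one. On N9-H9 it therefore expected a greater stretch than on N5-H5, for which it expected a moderate one. The forecaster judged that such a ring costs little to build, but that two bonds would have to be partly broken at once. From this the forecaster concluded that the transition state should be central.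

The drawn structures fix the bookkeeping. The reactants are `CO[NH:9][NH2:5]` and `O=[C:2]=[NH:3]`, the products `[H]/[N:5]=[N:9]\OC` and `O=[CH:2][NH2:3]`. C2-H9 forms and N3-H5 forms; N9-H9 breaks and N5-H5 breaks. N9-N5 rises to a double bond, and N3-C2 drops to a single bond. The reacting atoms form a ring of six atoms at the saddle point.

On the geometry, the calculation gives lengths of 1.27 Å for C2-H9 and 1.74 Å for N3-H5 and 1.45 Å for N9-H9 and 1.06 Å for N5-H5 at the transition state. For the two breaking bonds side by side, N5-H5 at the transition state, 1.06 Å, is shorter than N9-H9, 1.45 Å.

A word on the terms comes next: by bond order is meant the Wiberg bond order in the IAO basis, by charge the IAO charge, at B3LYP-D3(BJ)/def2-SVP on the data set's geometries. Around H9 the calculation gives N9-H9 with a bond order of 0.37 at the transition state and C2-H9 with a bond order of 0.52. Around H5 it gives N5-H5 with a bond order of 0.73 and N3-H5 with a bond order of 0.17. The two heavy-atom bonds of the ring show N9-N5 with a bond order of 1.32 and N3-C2 with a bond order of 1.62. On how far the bonds to H9 have changed: N9-H9 has made 59% of its change in bond order, and C2-H9 has made 59% of its change in bond order. For the bonds to H5: N5-H5 has made 20% of its change in bond order, and N3-H5 has made 18% of its change in bond order. Over the ring, on average the four forming and breaking bonds stand at 39% of their change in bond order. The charges on the two hydrogens are, by the calculation, H9 with a charge of 0.10 e and H5 with a charge of 0.28 e.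

Now the energies, with their convention: unless something else is named, an energy here is an electronic energy at B3LYP-D3/TZVP in the gas phase, and a barrier is counted from the separate reactants, each as the data set optimised it on its own. The RGD1 data set gives the energies, at B3LYP-D3/TZVP; ours, on the set's geometries, are the bond orders and charges, at B3LYP-D3(BJ)/def2-SVP; the set assigned the saddle point to this reaction with a trained classifier, and it reports no path followed from it at a DFT level. The calculation gives a barrier in electronic energy at B3LYP-D3/TZVP in the gas phase (above the separate reactants, each as the data set optimised it on its own) that comes to 40.2 kcal/mol. Between the two sides it gives a -9.7 kcal/mol reaction energy in electronic energy at B3LYP-D3/TZVP in the gas phase (between the molecules of the two sides, each as the data set optimised it on its own). For the way back it gives a reverse barrier in electronic energy at B3LYP-D3/TZVP in the gas phase (above the separate products, each as the data set optimised it on its own) that comes to 49.9 kcal/mol.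

The verdicts, item by item. On the barrier: the blind forecast of 28.0 kcal/mol for the barrier in electronic energy at B3LYP-D3/TZVP in the gas phase (above the separate reactants, each as the data set optimised it on its own) lies 12.2 kcal/mol under the calculated value. On the position of the transition state: the blind forecast that the transition state would be central does not hold: the transition state is early. On the bond to the hydrogen that goes to carbon: the blind forecast of 1.38 Å for N9-H9 at the transition state is 0.07 Å shorter than the calculated value and counts as a hit. On the bond to the hydrogen that goes to nitrogen: the forecast of 1.22 Å for N5-H5 is 0.16 Å longer than the calculated value.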